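`Fc1cc(F)cc([C:6]#[N+:9][CH2-:1])c1.Fc1cc(F)cc([C:2]#[N:4])c1`

What happens to the barrier of this ring closure when the group on C6 is changed, and what else changes along with it?

Let us begin at that one position, C6, and the groups tried there: 3,5-difluorophenyl, 4-cyanophenyl, pentafluorophenyl, 4-bromophenyl and 3-cyanophenyl. Everything else stays put. The partner that reacts with each of them is always `[N:4]#[C:2]c1cc(F)cc(F)c1`, a nitrile carrying a 3,5-difluorophenyl group on C2.

Now look at one member as a drawn reaction, the 3,5-difluorophenyl one: `Fc1cc(F)cc([C:6]#[N+:9][CH2-:1])c1.Fc1cc(F)cc([C:2]#[N:4])c1>>Fc1cc(F)cc([C:6]2=[N:9][CH2:1][N:4]=[C:2]2c2cc(F)cc(F)c2)c1`. Read the left side slowly. The molecule `Fc1cc(F)cc([C:6]#[N+:9][CH2-:1])c1` holds a chain of three reacting atoms. C6 bears the aryl group, N9 stands in the middle with a formal plus charge, and C1 is a methylene end with a formal minus charge. The partner, `Fc1cc(F)cc([C:2]#[N:4])c1`, offers C2 and N4. Both ends of the chain find a partner atom: C6-C2 forms, and C1-N4 forms. C2-N4, a triple bond in the nitrile, stands as a double bond in the product, and C6-N9 likewise goes from a triple to a double bond. The drawn product holds a five-membered ring with an aryl group on each of two neighbouring ring carbons. In this member the two aryl groups are alike; in the other four they differ.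

What differs, then, sits on the aryl ring bound to C6, and no substituent stands on a reacting atom itself. Let us sort the members by place. The para pair is `[CH2-:1][N+:9]#[C:6]c1ccc(C#N)cc1` and `[CH2-:1][N+:9]#[C:6]c1ccc(Br)cc1`, with one group opposite the carbon bound to C6: a cyano group in one, a bromine in the other. The meta members are `[CH2-:1][N+:9]#[C:6]c1cccc(C#N)c1`, with one cyano group, and the 3,5-difluorophenyl member, with two fluorines. Then there is `[CH2-:1][N+:9]#[C:6]c1c(F)c(F)c(F)c(F)c1F`, with fluorine on every free ring position, and it alone has substituents on the two carbons next to the one bound to C6.

So, how high is the climb for each? One convention comes in here: unless something else is named, barriers are counted from the separated molecules and given in electronic energy, in the gas phase, at ωB97M-V/def2-TZVP//B3LYP-D3(BJ)/def2-SVP. Set side by side, the five members stand in rising order of the barrier in electronic energy above the separated molecules at ωB97M-V/def2-TZVP//B3LYP-D3(BJ)/def2-SVP in the gas phase: the 4-bromophenyl member, 5.7 kcal/mol, and the 3,5-difluorophenyl member, 5.8 kcal/mol, and the 4-cyanophenyl member, 5.8 kcal/mol, and the 3-cyanophenyl member, 6.0 kcal/mol, about the same; the pentafluorophenyl member, 7.4 kcal/mol. The spread across the series is a range of 1.7 kcal/mol between the lowest and the highest value of the barrier in electronic energy above the separated molecules at ωB97M-V/def2-TZVP//B3LYP-D3(BJ)/def2-SVP in the gas phase in the series. Beside it stands a range of 0.3 kcal/mol between the lowest and the highest value of the barrier in electronic energy above the separated molecules at B3LYP-D3(BJ)/def2-SVP in the gas phase in the series.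

Which other quantity changes from member to member? Take the reaction energy, the whole way from the two partners to the closed ring. In rising order of the reaction energy in electronic energy between the separate, relaxed molecules of the two sides at ωB97M-V/def2-TZVP//B3LYP-D3(BJ)/def2-SVP in the gas phase: the 3,5-difluorophenyl member, -65.8 kcal/mol, and the 4-cyanophenyl member, -65.8 kcal/mol, and the pentafluorophenyl member, -65.8 kcal/mol, and the 4-bromophenyl member, -65.6 kcal/mol, and the 3-cyanophenyl member, -65.5 kcal/mol, about the same.

Next, the saddle point itself. How far along are the two new bonds there, and how evenly do they change? A definition is needed for that: by bond order is meant the Wiberg bond order in the IAO basis, at B3LYP-D3(BJ)/def2-SVP. As for its place on the path, the transition state is early in all five members. Now the evenness, group by group. Among the meta members the calculation has a synchronicity of 0.92 at the transition state of the 3,5-difluorophenyl member and a synchronicity of 0.93 at the transition state of the 3-cyanophenyl member. The para pair comes with a synchronicity of 0.92 at the transition state of the 4-cyanophenyl member and a synchronicity of 0.93 at the transition state of the 4-bromophenyl member. With fluorine on every ring position there stands a synchronicity of 0.98 at the transition state of the pentafluorophenyl member.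

Let us open that last member up, bond by bond. At the transition state of the pentafluorophenyl member, C6-C2 and C1-N4 are about equally far along. In detail, C6-C2 stands at 25% of its change in bond order at the transition state of the pentafluorophenyl member, and C1-N4 stands at 24% of its change in bond order. Now set a para member beside it. C6-C2 and C1-N4 are about equally far along at the transition state of the 4-cyanophenyl member. Bond by bond, C6-C2 stands at 26% of its change in bond order at the transition state of the 4-cyanophenyl member, and C1-N4 stands at 22% of its change in bond order.

One quantity remains, a distance at the saddle point, taken across the gap that the methylene end has to close. The para pair has C1-N4 measuring 2.35 Å and C1-N4 measuring 2.34 Å at the transition state of the 4-bromophenyl member. The meta members have C1-N4 measuring 2.36 Å at the transition state of the 3,5-difluorophenyl member and C1-N4 measuring 2.35 Å at the transition state of the 3-cyanophenyl member. The pentafluorophenyl ring on C6 comes with C1-N4 measuring 2.34 Å at the transition state of the pentafluorophenyl member.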